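`C[C@H:1]1[O:4][C:9](=O)[CH2:3][CH:5]=[C:2]1c1ccoc1`

C1 carries a methyl group and one hydrogen, and it is bonded to the ring oxygen O4 and to C2. C2 carries a furyl ring and is joined by a double bond to C5, which has one hydrogen. C9 is the carbonyl carbon of an ester group, bonded to O4 and to the methylene carbon C3, and C3 is bonded to C5. The reactant thus holds a six-membered ring, with the furyl ring as a substituent on it.

As drawn, the step is `C[C@H:1]1[O:4][C:9](=O)[CH2:3][CH:5]=[C:2]1c1ccoc1>>C/[CH:1]=[C:2](/c1ccoc1)[CH:5]=[CH2:3].O=[C:9]=[O:4]`.

As drawn, from left to right, this step is a retro-hetero-Diels-Alder loss of carbon dioxide from a 3,6-dihydro-2-pyranone to a diene.

Two bonds break, C3-C9 and C1-O4. C2-C1 rises to a double bond and C3-C5 rises to a double bond, while C5-C2 drops to a single bond. O4-C9 rises to a double bond, and C9 leaves with its two oxygens as carbon dioxide. What stays behind is a diene: C1 with its methyl group, C2 with the furyl ring, then C5, and C3 as the methylene end.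

From these structures one would expect the ring to open by breaking both bonds at a single transition state. The forecaster mistakenly reasoned that positive character at C1 should spread through C2 into the furyl ring as C1-O4 stretches; such a charge is shared with C5, not with the furyl ring, which sits on the middle carbon of the allyl unit. It reasoned that the ester carbonyl should accommodate the departing oxygen O4. The C3-C9 bond should get no comparable help and should weaken only once the C5-C2 double bond has shifted. The forecaster concluded that C1-O4 would run clearly ahead of C3-C9 on a path of one stage through a single saddle. The forecaster judged that losing carbon dioxide would cost energy. Following its mistaken premise about the charge at C1, the forecaster pictured the furyl conjugation stabilising the partly broken structure, so the transition state should come central. Carbon dioxide should be a good departing fragment, and the supposed furan donation should take a little off the barrier.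

The calculation now takes over from the structures. The level is B3LYP-D3(BJ)/def2-SVP in the gas phase and the energies are given in electronic energy, unless something else is named; a barrier is counted from the minimum at the reactant end of the path. By bond order is meant the Wiberg bond order in the IAO basis, by charge the IAO charge.

Two ring bonds are the ones to watch: at the oxygen the link between C1 and O4, at the carbonyl the link between C9 and C3. 4% into the stretch of the path in which the bonds change, the electronic energy at B3LYP-D3(BJ)/def2-SVP in the gas phase stands at 16.4 kcal/mol above the minimum at the reactant end of the path; C3-C9 is 1.53 Å long (bond order 0.94), C1-O4 is 1.63 Å long (0.82).

Where along this stretch does the saddle point lie? The transition state comes at 56% of the stretch of the path in which the bonds change. The blind forecast that the transition state would be central holds: judged by how far the bond changes have come, the transition state is central.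

How high is that saddle point? The calculation places it at a 44.9 kcal/mol barrier in electronic energy above the minimum at the reactant end of the path at B3LYP-D3(BJ)/def2-SVP in the gas phase. Beside it stands a 50.9 kcal/mol barrier in electronic energy above the minimum at the reactant end of the path at ωB97M-V/def2-TZVP//B3LYP-D3(BJ)/def2-SVP in the gas phase. As for the height, the blind forecast of 37.0 kcal/mol for the barrier in electronic energy above the minimum at the reactant end of the path at B3LYP-D3(BJ)/def2-SVP in the gas phase came out 7.9 kcal/mol too low.

Do the two ring bonds move as one, or does one of them run on ahead of the other? At the transition state, C1-O4 is further along than C3-C9. C1-O4 reaches half of its change at 42% of the stretch of the path in which the bonds change, and C3-C9 reaches half of its change at 62% of that stretch. The blind forecast that C1-O4 would change before C3-C9 along the path holds: along the path C3-C9 lags behind C1-O4. Over the whole profile, the forecast that the path would run in one stage holds: the path runs in one stage.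

Past the saddle point, attention stays on the same two ring bonds and on the energy that goes with them. 75% into the stretch of the path in which the bonds change, the electronic energy at B3LYP-D3(BJ)/def2-SVP in the gas phase stands at 38.5 kcal/mol above the minimum at the reactant end of the path; C3-C9 is 2.04 Å long (bond order 0.28), C1-O4 is 2.36 Å long (0.08).

At 75% of that stretch the path is not yet at its end: the energy there lies 35.5 kcal/mol above the minimum at the product end of the path. The calculation gives a 3.0 kcal/mol reaction energy in electronic energy between the minima at the two ends of the path at B3LYP-D3(BJ)/def2-SVP in the gas phase.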